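`CC(=O)O[C:8]1=[C:7](C)[CH2:2][O:9][C:1](=O)[CH2:4]1>>CC(=O)O[C:8]([C:7](C)=[CH2:2])=[CH2:4].O=[C:1]=[O:9]`

`COC(=O)[C:8]1=[C:7](C)[CH2:2][O:9][C:1](=O)[CH2:4]1>>COC(=O)[C:8]([C:7](C)=[CH2:2])=[CH2:4].O=[C:1]=[O:9]`

The two reactions shown share their class: either one, taken from left to right as drawn, is a retro-hetero-Diels-Alder loss of carbon dioxide from a 3,6-dihydro-2-pyranone to a diene.

The acetoxy member and the methoxycarbonyl member both have one molecule on the left-hand side, a six-membered ring holding one ring oxygen and one carbonyl group, and two molecules on the right-hand side, an open-chain diene and carbon dioxide. In the ring, C8 and C7 carry the double bond, C2 is a methylene joined to O9, C1 is the carbonyl carbon, and C4 is a methylene joining C1 to C8. On the right-hand side two ring bonds are gone: C4-C1 breaks and C2-O9 breaks. C4-C8 rises to a double bond and C7-C2 rises to a double bond, so the diene has methylene ends at C4 and C2. C8-C7 drops to a single bond between those two double bonds. O9-C1 rises to a double bond, and C1 with its two oxygens stands apart as the carbon dioxide. The one group that is changed is the group on C8. In the acetoxy member it is bonded to C8 through an oxygen; in the methoxycarbonyl member it is bonded to C8 through its carbonyl carbon. On both sides of each reaction that group sits on C8, itself an atom whose bonds change.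

One definition serves both members: right-hand side less left-hand side, taken between the separate, relaxed molecules of the two sides; the same structures, those optimised at B3LYP-D3(BJ)/def2-SVP, are used at both levels; neither the kind of energy nor the medium changes: each number is an electronic reaction energy in the gas phase; reaction energies are ranked with their signs, the more negative being the lower, and not ranked at 1.0 kcal/mol or less apart.

The reaction energies at B3LYP-D3(BJ)/def2-SVP are 4.3 kcal/mol (the acetoxy member) and 6.8 kcal/mol (the methoxycarbonyl member); the difference comes to 2.5 kcal/mol, and the lower value belongs to the acetoxy member.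

At B3LYP-D3(BJ)/def2-TZVP, -2.4 kcal/mol is computed as the reaction energy of the acetoxy member, 0.4 kcal/mol as that of the methoxycarbonyl member; the acetoxy member's reaction energy is the lower of the two, by 2.8 kcal/mol.

On paper, the methoxycarbonyl member's reaction forwards and the acetoxy member's backwards add up to an exchange, whose energy is the methoxycarbonyl member's reaction energy less the acetoxy member's.

Between B3LYP-D3(BJ)/def2-SVP and B3LYP-D3(BJ)/def2-TZVP the shifts in reaction energy are -6.7 kcal/mol for the acetoxy member, -6.4 kcal/mol for the methoxycarbonyl member; the difference between the two changes by 0.3 kcal/mol, from +2.5 kcal/mol to +2.8 kcal/mol.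

For this class the count runs over 388 pairs, which draw on 307 reactions: a reaction energy shifts by 6.6 kcal/mol in the median, a difference by 0.3 kcal/mol (sizes only); eight in ten differences change by 0.8 kcal/mol at most; 286 pairs can be ranked at B3LYP-D3(BJ)/def2-SVP, and at B3LYP-D3(BJ)/def2-TZVP the ranking is unchanged in 260, reversed in none and lost, as too close, in 26; this pair is one of the pairs counted for the class.

In the case of one more pair from this class, the difference at B3LYP-D3(BJ)/def2-SVP is kept as the estimate at B3LYP-D3(BJ)/def2-TZVP, with 0.8 kcal/mol either way covering eight cases out of ten; the lower member stays the lower in 260 of 286 pairs that can be ranked; a difference changes by 0.3 kcal/mol in the median, a reaction energy on its own shifts by 6.6 kcal/mol: at least twice as much; what is measured is the change of level, not the error of either level.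

In this pair the difference changes by 0.3 kcal/mol, within the rule's 0.8 kcal/mol; the ranking is the same both times: the acetoxy member lies lower at B3LYP-D3(BJ)/def2-SVP and at B3LYP-D3(BJ)/def2-TZVP.

How often such an estimate holds was counted on some computed cases of the class; for further cases it may hold less often.

On the same geometries ωB97M-V/def2-TZVP gives reaction energies of +2.9 kcal/mol for the acetoxy member and +5.5 kcal/mol for the methoxycarbonyl member. Whether the step for the acetoxy member is uphill or downhill therefore depends on the level.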